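At first sight of the two structures the forecaster thought that both molecules were strongly polarized and that this should ease the step. Here is the step as drawn: `C[C:6](=[O:5])[C:7](C1CCCC1)=[C:8]=[O:2].FC(F)(F)[CH:9]=[O:4]>>C[C:6]1=[C:7](C2CCCC2)[C:8](=[O:2])[O:4][C@H:9](C(F)(F)F)[O:5]1`. The step drawn here, read from left to right, is a [4+2] cycloaddition of an alpha-oxoketene with a carbonyl compound to a 1,3-dioxin-4-one. Partner A is `C[C:6](=[O:5])[C:7](=[C:8]=[O:2])C1CCCC1`, which bears O2, O5, C6, C7 and C8, and partner B is `[O:4]=[CH:9]C(F)(F)F`, which bears O4 and C9.

Start with what the drawing shows. C7 carries the cyclopentyl ring and is joined to two carbons: C6 of the acetyl group, with its methyl group and its oxygen O5, and the central ketene carbon C8, with its oxygen O2. In the aldehyde, C9 holds O4, one hydrogen and the trifluoromethyl group. Two bonds form, O5-C9 and C8-O4. The product is a six-membered ring with two oxygens in it. To get there, C6-C7 rises to a double bond, while O5-C6, C7-C8 and C9-O4 each drop to a single bond.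

The forecaster reasoned that C8 should be a strongly electrophilic carbon, with the acetyl group adding to its pull. The forecaster expected the bond from O4 to C8 to be the leading one. The forecaster argued that the trifluoromethyl group would make C9 a hard electrophile and O4 a weaker donor. It reasoned that this should pull the contact between O5 and C9 along with it. The forecaster pictured both new bonds as partly formed at the transition state. The forecaster concluded that this structure should stand roughly midway between the two sides. The forecaster judged partner A to be electron-rich and partner B to be electron-poor. It reasoned from that pairing to its figure for the barrier above the separated molecules. It thought that the cyclopentyl group should give the transition state slight help.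

Now the calculation. What a chemist wants to know first is the height of the climb. Unless something else is named, an energy here is an electronic energy at B3LYP-D3(BJ)/def2-TZVP on geometries from B3LYP-D3(BJ)/def2-SVP in the gas phase, and a barrier is counted from the separated molecules. The calculation arrives at a barrier in electronic energy above the separated molecules at B3LYP-D3(BJ)/def2-TZVP//B3LYP-D3(BJ)/def2-SVP in the gas phase that comes to 5.3 kcal/mol. The blind forecast of 11.0 kcal/mol for the barrier in electronic energy above the separated molecules at B3LYP-D3(BJ)/def2-TZVP//B3LYP-D3(BJ)/def2-SVP in the gas phase was 5.7 kcal/mol too high. Across the whole step the calculation has a reaction energy of -27.0 kcal/mol in electronic energy between the separate, relaxed molecules of the two sides at B3LYP-D3(BJ)/def2-TZVP//B3LYP-D3(BJ)/def2-SVP in the gas phase.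

Next comes the shape of the saddle point. It carries a single imaginary frequency of 208i cm-1, and along the path the bonds change in one stage. What about the two contacts that become the new ring bonds? The optimised structure has an O5-C9 distance of 1.98 Å at the transition state. The forecast of 2.15 Å for O5-C9 was 0.17 Å too long. The other contact shows a C8-O4 distance of 2.12 Å. The forecast of 1.85 Å for C8-O4 was 0.27 Å too short. For scale, the ring closes with an O5-C9 distance of 1.40 Å at the product end of the path and a C8-O4 distance of 1.38 Å.

Getting both molecules into that shape has a price. The electronic distortion energy of partner A at B3LYP-D3(BJ)/def2-SVP in the gas phase, 13.6 kcal/mol, is larger than that of partner B, 5.1 kcal/mol. Against that price stands an electronic interaction energy of -17.5 kcal/mol between the two distorted partners at the transition state at B3LYP-D3(BJ)/def2-SVP in the gas phase.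

The next question is how much electron density has moved and how far each bond has come. Charges are IAO charges and bond orders are Wiberg bond orders in the IAO basis, at B3LYP-D3(BJ)/def2-SVP. Between the two molecules, partner A has given up 0.10 e of charge at the transition state, and partner B has taken up 0.10 e of charge at the transition state. On the orbital side, the gap from the HOMO of partner A to the LUMO of partner B at B3LYP-D3(BJ)/def2-SVP, 4.4 eV, is smaller than the gap from the HOMO of partner B to the LUMO of partner A at B3LYP-D3(BJ)/def2-SVP, 6.9 eV.

The bonds already present in the two molecules deserve a look before the new ones. Along the chain of partner A the saddle point has C6-C7 with a bond order of 1.23 at the transition state, O5-C6 with a bond order of 1.55 and C7-C8 with a bond order of 1.41. The two carbonyl groups that stay in play give C9-O4 with a bond order of 1.64 and C8-O2 with a bond order of 2.09.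

That leaves the two bonds being made, which stand at O5-C9 with a bond order of 0.29 and C8-O4 with a bond order of 0.19. Measured against the finished ring, O5-C9 has made 28% of its change in bond order, and C8-O4 has made 19% of its change in bond order. The forecaster's guess that C8-O4 would be the leading bond does not hold, as O5-C9 is ahead. The two forming bonds have made 23% of their change in bond order on average, and the structure has a synchronicity of 0.80 at the transition state. The blind forecast that the transition state would be central does not hold: this is an early transition state. With the geometries unchanged, a better level, ωB97M-V/def2-TZVP, gives this step a reaction energy of -34.1 kcal/mol.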